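Which bonds have to be made and broken in `Cl[C:1]1=[CH:4][C@H:8]([SiH3:2])[CH:9]=[CH:5]1>>Cl[C:1]1=[CH:5][C@@H:9]([SiH3:2])[CH:8]=[CH:4]1`? Si2-C9 has to form and Si2-C8 has to break, and nothing else at silicon changes. As drawn, from left to right, this step is a [1,5]-sigmatropic shift of a silyl group around a cyclopentadiene ring.

Now read the reactant from its labels. You have a five-membered carbon ring made of C1, C4, C8, C9 and C5. C1 carries the chlorine, and C4, C9 and C5 carry one hydrogen each. C8 is the one ring carbon without a double bond: it bears one hydrogen and the silyl group, whose silicon, Si2, carries three hydrogens. The two ring double bonds are C1-C4 and C9-C5, joined through the single bond C5-C1. C8 and C9 are direct neighbours in the ring, joined by a single bond on both sides of the arrow.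

What else has to change in the ring? C8-C4 rises to a double bond, and C5-C1 rises to a double bond. C9-C5 drops to a single bond, and C1-C4 drops to a single bond. Does the chlorine take part? Its bond to C1 is drawn the same on both sides.

What is new in the product? C9 is now the ring carbon without a double bond, bearing the silyl group and its hydrogen, and the chlorine-bearing C1 has its double bond to C5. Set the labels aside and look at the two structures: the connectivity is the same, with the silicon-bearing carbon two ring bonds from the chlorine-bearing carbon, and the configuration at the silicon-bearing carbon is opposite. They are a pair of mirror images.

Counted from the reactant at its lowest located minimum: electronic energies, gas phase, geometries from B3LYP-D3(BJ)/def2-SVP throughout. At M06-2X/def2-TZVP this step's barrier is 12.1 kcal/mol, at ωB97M-V/def2-TZVP 13.1 kcal/mol: a move by +1.0 kcal/mol. The 212 steps of its class computed alike show +1.0 kcal/mol in the median for that change, eight of ten between +0.7 kcal/mol and +1.1 kcal/mol: this step lies inside that span. Add the class's median to a barrier at M06-2X/def2-TZVP: in eight of ten or more of these steps the sum lay within 0.3 kcal/mol of the barrier at ωB97M-V/def2-TZVP; on a next step of the class allow for as much. On this step itself 12.1 kcal/mol with the median added gives 13.1 kcal/mol, 0.0 kcal/mol from the 13.1 kcal/mol at ωB97M-V/def2-TZVP: within that allowance.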